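`C[Si](C)(C)Oc1cc[c:8](-[c:2]2[n:6][o:5][c:9](=O)[o:7]2)cc1>>C[Si](C)(C)Oc1cc[c:8]([N:6]=[C:2]=[O:7])cc1.O=[C:9]=[O:5]`

`O=[c:9]1[o:5][n:6][c:2](-[c:8]2ccc(C(F)F)cc2)[o:7]1>>O=[C:9]=[O:5].FC(F)c1cc[c:8]([N:6]=[C:2]=[O:7])cc1`

The two reactions drawn here belong to one class: read from left to right, each is a loss of carbon dioxide from a dioxazolone to an isocyanate (the Lossen type).

The single change between the two structures is one group on the benzene ring: the trimethylsiloxy member carries a trimethylsiloxy group, bound to the ring through its oxygen, and the difluoromethyl member carries a difluoromethyl group, bound to the ring through its carbon. Each reactant is a para-disubstituted benzene whose other substituent is a five-membered dioxazolone ring. In both members that ring runs C2, N6, O5, C9, O7 and back to C2. C2 is joined to the benzene carbon C8, and C9 carries the carbonyl oxygen outside the ring.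

The bond changes are the same in both reactions. One bond forms, C8-N6, and three break: C8-C2, N6-O5 and C9-O7. The benzene ring is thus transferred from C2 to N6. C2-O7 rises to a double bond, and O5-C9 rises to a double bond.

The changed group stands on the benzene carbon para to C8. It is therefore neither on an atom that gains or loses a bond nor next to one. Each reaction gives two products. One is the aryl isocyanate, in which C8 bears the chain N6, C2, O7 and the changed group stays in its place. The other is carbon dioxide, made up of C9, O5 and the carbonyl oxygen of the ring.

Which barrier is the lower is said only for gaps over 1.0 kcal/mol; the geometries come from B3LYP-D3(BJ)/def2-SVP for both levels; either member's barrier starts from the reactant at its lowest located minimum; electronic energy and the gas phase apply to every barrier here.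

At B3LYP-D3(BJ)/def2-SVP the calculation gives 41.3 kcal/mol for the trimethylsiloxy member and 42.4 kcal/mol for the difluoromethyl member; the trimethylsiloxy member's is the lower by 1.1 kcal/mol.

At B3LYP-D3(BJ)/def2-TZVP, the trimethylsiloxy member has a barrier of 36.9 kcal/mol and the difluoromethyl member one of 38.1 kcal/mol: the trimethylsiloxy member has the lower barrier, by 1.2 kcal/mol.

Between B3LYP-D3(BJ)/def2-SVP and B3LYP-D3(BJ)/def2-TZVP the two barriers move by -4.4 kcal/mol (the trimethylsiloxy member) and -4.3 kcal/mol (the difluoromethyl member); the difluoromethyl member's barrier less the trimethylsiloxy member's makes a gap of +1.1 kcal/mol before the change and of +1.2 kcal/mol after, a move of 0.1 kcal/mol.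

For the 269 pairs counted in this class, which 190 reactions make up, a gap moves by 0.1 kcal/mol in the median where a barrier moves by 4.1 kcal/mol (sizes alone), and by 0.3 kcal/mol or less in eight pairs of ten; among the 63 pairs with a called gap at B3LYP-D3(BJ)/def2-SVP the order is the same at B3LYP-D3(BJ)/def2-TZVP for 49, the other way round for none and too close to call for 14; the count takes in this pair too.

If a further pair of this class is in question, the estimate of the gap at B3LYP-D3(BJ)/def2-TZVP is the gap at B3LYP-D3(BJ)/def2-SVP, to within 0.3 kcal/mol in eight cases of ten; the barriers themselves move at least twice as far: 4.1 kcal/mol in the median against 0.1 kcal/mol; these numbers leave aside how near either level comes to the truth.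

Here the gap moves by 0.1 kcal/mol, which is within the allowance of 0.3 kcal/mol; the trimethylsiloxy member has the lower barrier at B3LYP-D3(BJ)/def2-SVP and at B3LYP-D3(BJ)/def2-TZVP alike: the order holds.

How often such an estimate holds was counted on some computed cases of the class; for further cases it may hold less often.

On the same geometries the more reliable ωB97M-V/def2-TZVP gives barriers of 44.7 kcal/mol for the trimethylsiloxy member and 45.1 kcal/mol for the difluoromethyl member.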